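Question: of the two orientations in which `CC[C:5](C)=[N+:1]=[N-:3]` can add across `[CH:2]#[C:6]C`, how high is each barrier, and what can be said about the two transition states?

In the first molecule, C5 carries a methyl group and an ethyl group and is double-bonded to N1. N1 is bonded to the terminal nitrogen N3, which bears no group. In the alkyne, C6 carries a methyl group and C2 carries a hydrogen. The ends of the two molecules can therefore pair in two ways.

The substituted carbon at nitrogen path, `CC[C:5](C)=[N+:1]=[N-:3].C[C:6]#[CH:2]>>CC[C@@:5]1(C)[N:1]=[N:3][C:6](C)=[CH:2]1`, forms C5-C2 and N3-C6 and ends at `CC[C@]1(C)C=C(C)N=N1`. The substituted carbon at carbon path, `CC[C:5](C)=[N+:1]=[N-:3].C[C:6]#[CH:2]>>CC[C@@:5]1(C)[N:1]=[N:3][CH:2]=[C:6]1C`, forms C5-C6 and N3-C2 and ends at `CC[C@@:5]1(C)[N:1]=[N:3][CH:2]=[C:6]1C`. Each product contains a ring of five atoms, and in each C5-N1 drops to a single bond and C2-C6 drops from a triple to a double bond.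

The forecaster reasoned that the filled orbital of the diazo compound would sit mainly on C5 and pair with the empty orbital of the alkyne. The forecaster took that empty orbital to have its larger lobe on C2, and the methyl group on C6 to shrink the lobe there, which is probably mistaken, since a methyl group usually leaves the empty orbital slightly larger on the carbon that bears it. On the forecaster's premise, C5 should then bond to C2, and N3 should close onto C6. The forecaster argued that the two alkyl groups on C5 would push against the alkyne methyl group if C5 met C6. The forecaster thought that one methyl group would be only a mild perturbation. The forecaster expected that the substituted carbon at nitrogen path would have the lower barrier, and it guessed a size for the gap.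

What follows is electronic energy at ωB97M-V/def2-TZVP on geometries from B3LYP-D3(BJ)/def2-SVP in the gas phase wherever nothing else is named, with each barrier counted from the separated molecules. On the order of the two barriers, the blind forecast that the substituted carbon at nitrogen path would have the lower barrier holds: the barrier in electronic energy above the separated molecules at ωB97M-V/def2-TZVP//B3LYP-D3(BJ)/def2-SVP in the gas phase on the substituted carbon at nitrogen path, 13.4 kcal/mol, is lower than that on the substituted carbon at carbon path, 15.0 kcal/mol. The blind forecast of 2.5 kcal/mol for the gap by which the substituted carbon at nitrogen path would lie below the other, both barriers taken in electronic energy above the separated molecules at ωB97M-V/def2-TZVP//B3LYP-D3(BJ)/def2-SVP in the gas phase, came out 0.9 kcal/mol too large, which counts as a hit.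

In the calculation, the barrier in electronic energy above the separated molecules at ωB97M-V/def2-TZVP//B3LYP-D3(BJ)/def2-SVP in the gas phase of the substituted carbon at carbon path lies 1.6 kcal/mol above that of the substituted carbon at nitrogen path. On these numbers, the substituted carbon at nitrogen path is favoured over the substituted carbon at carbon path, of the paths computed.

The transition states come next. At each of them the reacting atoms form a ring of five atoms. Charges are IAO charges and bond orders are Wiberg bond orders in the IAO basis, at B3LYP-D3(BJ)/def2-SVP. The two new bonds appear as lengths of 2.23 Å for C5-C2 and 2.39 Å for N3-C6 at the transition state of the substituted carbon at nitrogen path, and the other orientation has lengths of 2.31 Å for C5-C6 and 2.27 Å for N3-C2 at the transition state of the substituted carbon at carbon path. As for position along the path, the transition state is early in both paths.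

The charges can be taken atom by atom. At the diazo carbon, the charge on C5 at the transition state of the substituted carbon at nitrogen path, 0.04 e, and that at the transition state of the substituted carbon at carbon path, 0.02 e, are about the same. The terminal nitrogen has a charge of -0.13 e on N3 at the transition state of the substituted carbon at nitrogen path, set beside a charge of -0.11 e on N3 at the transition state of the substituted carbon at carbon path. The alkyne carbon bearing the hydrogen has a charge of -0.27 e on C2 at the transition state of the substituted carbon at nitrogen path, set beside a charge of -0.25 e on C2 at the transition state of the substituted carbon at carbon path. The alkyne carbon bearing the methyl group has a charge of -0.05 e on C6 at the transition state of the substituted carbon at nitrogen path, set beside a charge of -0.07 e on C6 at the transition state of the substituted carbon at carbon path.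

For the two products, the reaction energy in electronic energy between the separate, relaxed molecules of the two sides at ωB97M-V/def2-TZVP//B3LYP-D3(BJ)/def2-SVP in the gas phase on the substituted carbon at nitrogen path, -60.0 kcal/mol, and that on the substituted carbon at carbon path, -59.8 kcal/mol, are about the same.

Finally, the barrier in electronic energy above the separated molecules at B3LYP-D3(BJ)/def2-SVP in the gas phase on the substituted carbon at nitrogen path, 10.3 kcal/mol, is lower than that on the substituted carbon at carbon path, 12.0 kcal/mol.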